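Can you walk me through these two reactions, one beside the other?

Take them as drawn: `C[C:5]1([OH:12])OC[C:3](=O)[NH:11]1>>[H]/[N:11]=[C:5](\C)OC[C:3](=O)[OH:12]` is the first reaction, and `CC[C@H]1[O:7][C@H:9]2C[C@@H:6]12>>CC[C@H]1[O+:7]=[C-:9]C[CH2:6]1` is the second reaction.

Begin with the first reaction and read its starting material atom by atom. It is a ring of five atoms: C5, a ring oxygen, a methylene carbon, the carbonyl carbon C3, and N11, which is bonded to both C3 and C5. C5 has four neighbours: a methyl group, the hydroxyl oxygen O12, the ring oxygen and N11. C3 with its carbonyl oxygen and N11 with its hydrogen make up an amide group inside the ring. The hydrogens of this molecule sit on the methyl group, the methylene carbon, N11 and O12, and each of them stays on its atom throughout.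

Now follow O12. C5-O12 breaks and C3-O12 forms, so the hydroxyl group passes from one ring carbon to the other with its hydrogen still on it. N11-C3 breaks, and the ring opens. C5-N11 rises to a double bond. At the transition state C3, O12, C5 and N11 form a ring of four atoms.

Now read the product side. The ring is gone and an open chain stands in its place. C3 now belongs to a carboxylic acid group, with O12 as its hydroxyl oxygen. At the other end of the chain, C5 carries the methyl group and is doubly bonded to N11, which still has its hydrogen. The former ring oxygen stays bonded to C5 and to the methylene carbon, and it now links the two ends of the chain.

The level is ωB97M-V/def2-TZVP on geometries from B3LYP-D3(BJ)/def2-SVP in the gas phase throughout; each barrier is counted from the minimum at the reactant end of the path. Zero-point and thermal terms come from a frequency calculation at B3LYP-D3(BJ)/def2-SVP, at 298.15 K. The barrier of the first reaction, kind by kind, in kcal/mol: 56.7 (electronic energy), 54.8 (with zero-point energy), 54.8 (enthalpy), 55.0 (free energy, harmonic, 1 atm), 55.0 (free energy, low modes after Grimme, 1 M).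

The second reaction starts from two rings that share an edge. C9 and C6 are bonded to each other and belong to both rings. The ring of three atoms is C9, C6 and a methylene carbon. The ring of four atoms is C9, C6, O7 and a carbon that bears an ethyl group and is bonded to O7 and to C6. The hydrogens sit on the ethyl group, on the carbon that carries it, on the methylene carbon, on C6, and on C9, whose hydrogen is called H9.

Three things happen at C9. C9-H9 breaks and C6-H9 forms, so H9 moves across to the neighbouring carbon. C9-C6 breaks as well. That is the bond the two rings share, so they merge into a ring of five atoms: O7, C9, the methylene carbon, C6 and the carbon with the ethyl group. O7-C9 rises to a double bond. At the transition state three of the four named atoms form a ring, and a bond that changes lies outside it.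

The product therefore has features the starting material lacked. C6 is now a methylene group with two hydrogens. C9 has no hydrogen at all and is bonded to O7 and the methylene carbon alone. As drawn, O7 carries a formal plus charge and C9 a formal minus charge. The ethyl group and the carbon that bears it are untouched.

The second reaction's barrier in kcal/mol: electronic energy 57.5; with zero-point energy 54.3; enthalpy 54.3; free energy (harmonic, 1 atm) 54.3; free energy (low modes after Grimme, 1 M) 54.3. From 1 atm to 1 M neither free-energy barrier moves: in each reaction one species becomes one saddle point. The low modes' treatment after Grimme moves the first reaction's barrier by 0.0 and the second's by 0.0 kcal/mol in the last step, apart from the standard state.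

The two drawings can also be read across. Each starting material holds one oxygen in a ring, and each carries a small alkyl group, methyl in the first reaction and ethyl in the second, that takes no part in the changes. In each, a bond between ring atoms breaks and a double bond appears that was absent at the start. They part in what travels: in the first reaction an oxygen goes from one carbon to another with its hydrogen, and in the second reaction a hydrogen goes from one carbon to another by itself. They part also in what is left: the first reaction ends as an open chain with no formal charges, and the second reaction ends with a ring and a pair of formal charges. Nitrogen appears in the first reaction alone.

Put the ring that opens next to the two rings that merge, and one or more of the bonds that form or break in the second reaction end at a hydrogen atom, in the first reaction none does; both start from one molecule and end as one; the two are paired because their electronic barriers lie within 5.0 kcal/mol, their heavy atoms within three, they share no molecule and are not of one class. The two barriers lie within 1.0 kcal/mol of each other at both ends of the series, in electronic energy and in free energy (low modes after Grimme, 1 M). Step by step, the first reaction's barrier less the second's changes by +1.3 with zero-point energy, by 0.0 on the way to enthalpy, by +0.2 on the way to free energy and by 0.0 kcal/mol in the last step: together +1.5 kcal/mol, from -0.8 kcal/mol in electronic energy to +0.7 kcal/mol in free energy (low modes after Grimme, 1 M); a plus raises the first reaction's barrier against the second's. Of the four steps zero-point energy moves the gap most; in 74 of every 100 pairs of this kind (a hydrogen at the changing bonds in one reaction alone; both from one molecule to one) chosen as this one is, computed alike, in which one step leads at all, the same step leads. Adding zero-point energy moves the second reaction's barrier by -3.2 and the first reaction's by -1.9 kcal/mol: the second reaction's step is the lower.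

The bond C9-H9 sits at the edge shared by the two rings of the second reaction's starting material, on the carbon bonded to O7. Counted off the drawings, the first reaction has seven bonds to hydrogen at its start and the second ten. The first reaction has seven modes above 2,500 cm-1 in the reactant and seven at the saddle point; the second has ten and nine; in both the first count equals the number of bonds to hydrogen atoms; in the second reaction one bond to hydrogen breaks, C9-H9, and one such mode is missing at the saddle point; in the first reaction none breaks and none is missing. The first reaction's zero-point step has 0.0 from the modes above 2,500 cm-1 and -1.9 kcal/mol from all other modes together, the second's -4.6 and +1.4 kcal/mol: the part of the modes above 2,500 cm-1 is the lower in the second reaction. In this pair, as in 79 of 100 of its kind, the lower zero-point step is that of the reaction with a hydrogen among the atoms whose bonds form or break; here every pair of the kind is counted, whichever step leads, and only the two zero-point steps are compared. Stretches of bonds to hydrogen make up the modes above 2,500 cm-1; the second reaction's saddle point has one such stretch fewer than the reactant, that of the bond to hydrogen that breaks, and that stretch's zero-point energy comes off the barrier; of the gap of 4.6 kcal/mol that the modes above 2,500 cm-1 put between the two zero-point steps, all other modes together close 3.3 kcal/mol again.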